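`C=C/[CH:6]=[CH:2]\[CH:3]=[CH:4]/[CH2:5]C(F)F>>C=C[CH2:6]/[CH:2]=[CH:3]\[CH:4]=[CH:5]\C(F)F`

`C=C/[CH:6]=[CH:2]\[CH:3]=[CH:4]/[CH2:5]c1ccoc1>>C=C[CH2:6]/[CH:2]=[CH:3]\[CH:4]=[CH:5]\c1ccoc1`

As drawn, from left to right, either reaction is a [1,5]-sigmatropic hydrogen shift.

Common to the difluoromethyl member and the 3-furyl member is an open chain with three conjugated double bonds. A terminal vinyl group stands on C6, C2-C6 is double, C3-C2 is single, C4-C3 is double and C5-C4 is single. C5 is a saturated carbon that holds H5. In both reactions, the H5-C6 bond forms and the H5-C5 bond breaks, and H5 passes from one end of the stretch C5, C4, C3, C2, C6 to the other. In the same step, C5-C4 rises to a double bond, C3-C2 rises to a double bond, C4-C3 drops to a single bond and C2-C6 drops to a single bond. The one group that differs stands directly on C5, the atom that loses H5: a difluoromethyl group in the difluoromethyl member, a 3-furyl group in the 3-furyl member. The furan ring has five atoms, four carbons and one oxygen. In each product, C5 belongs to a conjugated diene running from C5 to C2 and still bears its group, while C6 is a saturated carbon that holds H5 between the diene and the vinyl group.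

The geometries come from B3LYP-D3(BJ)/def2-SVP for both levels; the numbers compared are electronic energies in the gas phase; a gap is called only where it is larger than 1.0 kcal/mol; for either member a barrier is the height above the reactant at its lowest located minimum. At B3LYP/def2-SVP the barrier is 43.5 kcal/mol for the difluoromethyl member and 39.3 kcal/mol for the 3-furyl member, a gap of 4.2 kcal/mol with the 3-furyl member as the lower. The barriers at B3LYP-D3(BJ)/def2-SVP are 40.3 kcal/mol for the difluoromethyl member and 36.4 kcal/mol for the 3-furyl member; the 3-furyl member's is the lower by 3.9 kcal/mol. With the change of level the difluoromethyl member's barrier moves by -3.2 kcal/mol and the 3-furyl member's by -2.9 kcal/mol: the gap (the 3-furyl member's barrier less the difluoromethyl member's) goes from -4.2 kcal/mol to -3.9 kcal/mol and so moves by 0.3 kcal/mol. Taking the counted pairs of the class together, 243 pairs of 139 reactions, the same change of level moves a barrier by 2.5 kcal/mol in the median and a pair's gap by 0.3 kcal/mol, sizes without sign; eight of ten gaps move by 0.8 kcal/mol or less; 113 of the pairs have a gap that is called at B3LYP/def2-SVP: at B3LYP-D3(BJ)/def2-SVP the order is kept in 99 of these, turned round in 1 and too close to call in 13; this pair is among those counted. If a further pair of this class is in question, the gap at B3LYP/def2-SVP carries over to B3LYP-D3(BJ)/def2-SVP as it is, within 0.8 kcal/mol in eight cases of ten; the barriers themselves move at least twice as far: 2.5 kcal/mol in the median against 0.3 kcal/mol; these numbers leave aside how near either level comes to the truth. This pair's gap moves by 0.3 kcal/mol, within the allowance of 0.8 kcal/mol; the pair's order holds: the 3-furyl member has the lower barrier at B3LYP/def2-SVP and at B3LYP-D3(BJ)/def2-SVP.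

How often such an estimate holds was counted on some computed cases of the class; for further cases it may hold less often.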